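Which bonds have to be made and broken in `CO[C:9]([O:7][CH2:4][C:5](c1ccco1)=[CH2:8])=[S:2]>>CO[C:9](=[O:7])[S:2][CH2:8][C:5](c1ccco1)=[CH2:4]`?

S2-C8 has to form and O7-C4 has to break. As drawn, from left to right, this step is a [3,3] rearrangement of an O-allylic thiono compound to the S-allylic thiolo compound, drawn as one step. Let us take the molecules one at a time. In the reactant, C9 is a thiocarbonyl carbon: it carries S2 by a double bond, O7 by a single bond, and a methoxy group. O7 is joined to C4, a methylene carbon, and C4 is joined to C5. C5 bears a furan ring, attached through the ring carbon next to the furan oxygen, and a double bond joins C5 to C8, the methylene end of the alkene. The product is an isomer of the reactant, a thiolo carbonate, in which sulfur bridges the carbonyl carbon and an allylic methylene carbon. At the carbon that carries the methoxy group, C9-O7 rises to a double bond and S2-C9 drops to a single bond. In the allyl part, C4-C5 rises to a double bond and C5-C8 drops to a single bond.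

The barriers told here are electronic energies, all at B3LYP-D3(BJ)/def2-SVP; barriers are heights above the reactant at its lowest located minimum; the geometries are those optimised in the gas phase, and a solvent model enters by single-point energies on them. For this step a barrier of 25.3 kcal/mol in the gas phase stands beside one of 24.4 kcal/mol in a conductor-like polarizable continuum model of toluene: a change of -0.9 kcal/mol. Looking at all 367 counted steps of this class, the barrier shifts by a median of -0.9 kcal/mol, in eight of ten steps by -1.3 kcal/mol to -0.3 kcal/mol; this step belongs to those counted and lies within that span. With a further step of the class in view, to get the barrier in the conductor-like model of toluene, take 0.9 kcal/mol off the one in the gas phase; the margin on that is 0.6 kcal/mol, the span's greatest distance from the median; the margin takes up the spread of the shift: how near a continuum model comes to a real solvent is another matter; more than half of the median shift is margin here (0.6 kcal/mol of 0.9 kcal/mol): the direction carries to a further step, the size much less so. For the step at hand, 25.3 kcal/mol less 0.9 kcal/mol gives 24.4 kcal/mol, the very value computed in the conductor-like model of toluene, to the tenth; without the 0.9 kcal/mol of the rule the gap is 0.9 kcal/mol.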